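The bonds to be made in `[CH2:9]=[S+:8][O-:4].CC(C)C(=O)[CH:6]=[CH2:7]>>CC(C)C(=O)[C@@H:6]1[CH2:9][S:8][O:4][CH2:7]1` are C9-C6 and O4-C7. As drawn, from left to right, this step is a 1,3-dipolar cycloaddition of a sulfine (a thiocarbonyl oxide) to an alkene. The sulfine on the left is a chain of three atoms: the methylene carbon C9 is double-bonded to S8, and S8 is singly bonded to O4. S8 carries a formal positive charge and O4 a formal negative charge. The alkene partner is a ketone whose carbonyl carbon bears an isopropyl group and a vinyl group. In the vinyl group, C6 is the carbon attached to the carbonyl carbon and holds one hydrogen, and C7 is the terminal methylene carbon. The product side is a single molecule, a saturated five-membered ring of three carbons, S8 and O4. The new bond C9-C6 links the methylene carbon of the sulfine to the carbonyl-bearing alkene carbon, and the new bond O4-C7 links the sulfine oxygen to the terminal alkene carbon. C9-S8 drops to a single bond, and C6-C7 drops to a single bond. Both formal charges are gone, and S8 is a neutral sulfur bonded to C9 and O4. C6, bearing the ketone group outside the ring, is a stereocentre in the product, drawn as one configuration. By reaction energy is meant the difference between the separate, relaxed molecules of the two sides; all energies are electronic energies in the gas phase; only the level of the energy changes: the geometries are those of B3LYP-D3(BJ)/def2-SVP. The reaction energy of this step is -43.5 kcal/mol at B3LYP-D3(BJ)/def2-SVP, -34.6 kcal/mol at ωB97M-V/def2-TZVP: a shift of +8.9 kcal/mol. In this class, with 512 steps counted, the shift has a median of +8.1 kcal/mol, eight of ten from +6.5 kcal/mol to +9.6 kcal/mol; among those counted, this step lies inside that span. As to a further step of the class, its reaction energy at B3LYP-D3(BJ)/def2-SVP plus 8.1 kcal/mol stands for the one at ωB97M-V/def2-TZVP; the margin is 1.6 kcal/mol, as far as that span reaches from the median; the margin tells how well the one level can stand in for the other in this class, not how accurate either is. On this step: -43.5 kcal/mol plus 8.1 kcal/mol gives -35.4 kcal/mol; the value computed at ωB97M-V/def2-TZVP is -34.6 kcal/mol, a gap of 0.8 kcal/mol, inside the margin.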